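I start with what the forecaster had: the structures, the bonds that change, the level and the medium. It saw no number of the calculation. So I begin where it began, with the drawing.

The step as drawn: `N#Cc1ccc(N2[CH2:7][CH:6]=[CH:8][CH2:5]2)cc1>>N#Cc1ccc(-n2[cH:7][cH:6][cH:8][cH:5]2)cc1.[H][H]`.

The step drawn here, read from left to right, is a loss of dihydrogen from a five-membered ring (a 1,4-elimination across the ring).

I read the left side. There is a five-membered ring with one nitrogen in it. That nitrogen carries a benzene ring, and the cyano group stands para to the nitrogen on that benzene ring. C7 and C5 flank the nitrogen, and both are saturated ring carbons. C6 and C8 share the ring's double bond. H7 is bound to C7. H5 is bound to C5. Two carbon-hydrogen bonds must break, H7-C7 and C5-H5. One bond must form, H7-H5, and those two hydrogens leave as dihydrogen. No bond between heavy atoms forms or breaks. I commit to that picture of the drawing and go on.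

Now the forecaster's line of thought. The forecaster reasoned that both hydrogens would leave in one cyclic motion. The forecaster reasoned that the gain from the new ring should be limited, since two strong carbon-hydrogen bonds would be traded for one bond between hydrogens. It expected a barrier like those of related hydrogen extrusions from rings. The forecaster reasoned that the cyanophenyl group would pull density out of the nitrogen lone pair. That pull should weaken the donation that would loosen the adjacent carbon-hydrogen bonds. The forecaster concluded that this should nudge the barrier upward a little.

Then the geometry. The forecaster expected a balanced transition state with both breaking bonds stretched alike. The forecaster reasoned that the two hydrogens would draw close to each other ahead of much stretching at carbon. It pictured the bond breaking in mid-course and the ring partly flattened. The forecaster concluded that the transition state would be central.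

I take the items one at a time, energy to begin with. One convention now: unless the sentence names something else, read every energy as electronic energy at ωB97M-V/def2-TZVP on geometries from B3LYP-D3(BJ)/def2-SVP in the gas phase and every barrier as measured from the reactant at its lowest located minimum. Between the two sides of the step stands a reaction energy of 13.9 kcal/mol in electronic energy between the separate, relaxed molecules of the two sides at ωB97M-V/def2-TZVP//B3LYP-D3(BJ)/def2-SVP in the gas phase. For the climb itself, the calculation gives a 57.8 kcal/mol barrier in electronic energy above the reactant at its lowest located minimum at ωB97M-V/def2-TZVP//B3LYP-D3(BJ)/def2-SVP in the gas phase. The blind forecast of 42.0 kcal/mol for the barrier in electronic energy above the reactant at its lowest located minimum at ωB97M-V/def2-TZVP//B3LYP-D3(BJ)/def2-SVP in the gas phase proved 15.8 kcal/mol too low.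

Next I look at the saddle point. It has a single imaginary frequency of 1684i cm-1. The path has a single stage. Of the stretching of the three forming and breaking bonds in the imaginary mode, H7-H5 makes up 57%.

Now the bond between the hydrogens. The optimised structure places H7-H5 at 1.10 Å at the transition state. The forecast of 1.00 Å for H7-H5 proved 0.10 Å too short, which counts as a hit. The path closes with H7-H5 at 0.76 Å at the product end of the path.

On to the carbon side. The path opens with C5-H5 at 1.11 Å at the reactant end of the path. Next comes C5-H5 at 1.50 Å at the transition state. The forecast of 1.50 Å for C5-H5 proved exactly right, which counts as a hit. The partner bond on the other flank of the nitrogen needs a look too. H7-C7 at the transition state, 1.50 Å, and C5-H5, 1.50 Å, are about the same.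

What remains is how far everything has come, and for that I need a measure: bond orders are Wiberg bond orders in the IAO basis and charges are IAO charges, at B3LYP-D3(BJ)/def2-SVP. The charge on a leaving hydrogen comes to mind, so I set H7 with a charge of 0.13 e at the reactant end of the path beside H7 with a charge of -0.01 e at the transition state. The ring's own bonds show a C7-C6 bond order of 1.22, a C8-C5 bond order of 1.22 and a C6-C8 bond order of 1.66. The bonds to hydrogen carry an H7-H5 bond order of 0.40, an H7-C7 bond order of 0.48 and a C5-H5 bond order of 0.48. The three forming and breaking bonds have made 45% of their change in bond order on average. C5-H5 and H7-C7 are about equally far along at the transition state. The step runs with a synchronicity of 0.94 at the transition state. The blind forecast that the transition state would be central holds: the transition state is central.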